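Let us start with what the forecaster has in front of it: the drawn structures, the bonds that change, and what is being asked. It sees neither an energy nor a length from the calculation. We write the reaction on the board: `C[N+:4](=[CH2:1])[N-:9]C(=O)C(F)(F)F.C[C:3](C)=[CH2:2]>>C[N:4]1[CH2:1][CH2:2][C:3](C)(C)[N:9]1C(=O)C(F)(F)F`. As drawn, from left to right, this step is a 1,3-dipolar cycloaddition of an azomethine imine to an alkene. Labelling the two molecules, partner A is `[CH2:1]=[N+:4](C)[N-:9]C(=O)C(F)(F)F`, which bears C1, N4 and N9, and partner B is `[CH2:2]=[C:3](C)C`, which bears C2 and C3.

Now we read the drawing. C1 is a methylene carbon double-bonded to N4, and N4 bears a methyl group and the positive formal charge. N9 is bonded to N4 and carries the negative formal charge and the trifluoroacetyl group. In the other molecule, C2 is a methylene carbon double-bonded to C3, and C3 bears two methyl groups. Two bonds form, C1-C2 and N9-C3. C1-N4 drops to a single bond, and C2-C3 drops to a single bond. The product is a five-membered ring with its two nitrogens adjacent.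

From here we follow the forecaster's reasoning. The forecaster reasoned that the unsubstituted ends C1 and C2 would approach closely and carry the bonding at the transition state. It reasoned that the trifluoroacetyl group would pull electron density from N9 and weaken it as a nucleophile. The forecaster expected the two methyl groups on C3 to make that carbon hard to reach, and it reasoned that N9-C3 would stay long. The forecaster argued that two new sigma bonds at the cost of two pi bonds should make the step strongly exothermic, so the transition state should come early with both new bonds still long. The forecaster expected the trifluoroacetyl group to lower the frontier orbitals of the dipole, and that should pair well with the methyl-substituted alkene. The forecaster reasoned that this pairing should keep the barrier down, while the methyl groups at the N9-C3 approach should add a penalty.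

We turn to the calculation, and we begin with the shape of the whole path: the path has a single stage. On the board we mark where the new carbon-carbon bond ends up, with C1-C2 at 1.53 Å at the product end of the path. Moving back along the path to its top, the saddle point shows C1-C2 at 1.98 Å at the transition state. The forecast of 2.15 Å for C1-C2 came out 0.17 Å too long. The other new bond ends up with N9-C3 at 1.52 Å at the product end of the path. What does the same saddle point show for this one? The optimised structure has N9-C3 at 2.79 Å at the transition state, and the forecast of 2.50 Å for N9-C3 came out 0.29 Å too short.

We need one convention on the board now: bond orders are Wiberg bond orders in the IAO basis and charges are IAO charges, at B3LYP-D3(BJ)/def2-SVP. The saddle point carries a C1-C2 bond order of 0.50 at the transition state and an N9-C3 bond order of 0.13. The two drawn double bonds stand at a C1-N4 bond order of 1.31 and a C2-C3 bond order of 1.46. How far have the two new bonds come? C1-C2 has covered 49% of the way to its product bond order, and N9-C3 has covered 14% of the way to its product bond order. Taking the pair of them, the two forming bonds have made 32% of their change in bond order on average. The blind forecast that the transition state would be early holds: this is an early transition state.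

What about charge passing between the two molecules? In the calculation, partner A has taken up 0.17 e of charge at the transition state, and partner B has given up 0.17 e of charge at the transition state.

Now we come to energies, and we fix the convention for them: energies are given in electronic energy at ωB97M-V/def2-TZVP//B3LYP-D3(BJ)/def2-SVP in the gas phase and a barrier is counted from the complex of the two partners, unless something else is named. What does it cost to bring each partner into its shape at the saddle point? Here the electronic distortion energy of partner B at B3LYP-D3(BJ)/def2-SVP in the gas phase, 11.0 kcal/mol, is smaller than that of partner A, 15.5 kcal/mol. Set against those two costs, the calculation has an electronic interaction energy of -24.1 kcal/mol between the two distorted partners at the transition state at B3LYP-D3(BJ)/def2-SVP in the gas phase. For the step as a whole, from one end of the path to the other, we write down a reaction energy of -31.6 kcal/mol in electronic energy between the minima at the two ends of the path at ωB97M-V/def2-TZVP//B3LYP-D3(BJ)/def2-SVP in the gas phase.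

The last question on the board is how high the climb is. With the saddle point and the minima on both sides kept as optimised at B3LYP-D3(BJ)/def2-SVP, the barrier in electronic energy above the complex of the two partners in the gas phase comes to 11.2 kcal/mol at B3LYP-D3(BJ)/def2-SVP, 13.4 kcal/mol at B3LYP/6-31G(d), 13.8 kcal/mol at M06-2X/6-311+G(d,p), 13.9 kcal/mol at ωB97X-D/6-311+G(d,p) and 15.7 kcal/mol at ωB97M-V/def2-TZVP. The blind forecast of 14.0 kcal/mol for the barrier in electronic energy above the complex of the two partners at ωB97M-V/def2-TZVP//B3LYP-D3(BJ)/def2-SVP in the gas phase came out 1.7 kcal/mol too low, which counts as a hit.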